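`COC(OC)[C:6]#[N+:9][S-:8].FC(F)(F)[C:4]#[CH:1]`

Note to self, start with the groups at the reacting atoms. C6, the carbon end of the nitrile sulfide, carries a dimethoxymethyl group: a carbon with one hydrogen and two methoxy oxygens. C4, one alkyne carbon, carries a trifluoromethyl group, and C1, the other, is the terminal carbon with its single hydrogen. The step as drawn: `COC(OC)[C:6]#[N+:9][S-:8].FC(F)(F)[C:4]#[CH:1]>>COC(OC)[c:6]1[n:9][s:8][c:4](C(F)(F)F)[cH:1]1`. The step drawn here, read from left to right, is a 1,3-dipolar cycloaddition of a nitrile sulfide to an alkyne. The left side has two separate molecules. The nitrile sulfide is an open chain ending in C6, N9 and S8, with C6-N9 drawn as a triple bond, a formal plus charge on N9 and a formal minus charge on the terminal S8. The alkyne is a small molecule of three carbons, with C1-C4 drawn as its triple bond. The right side is one molecule without formal charges, an isothiazole with one five-membered ring. Two bonds are new there: C6-C1 forms between the nitrile carbon and the terminal alkyne carbon, and S8-C4 forms between the sulfur and the carbon with the trifluoromethyl group. Nothing is cut in two: C6-N9 and C1-C4 are drawn triple on the left and as ring bonds on the right. The two levels differ in how the energy is computed, not in the structures: the geometries are those of B3LYP-D3(BJ)/def2-SVP; a reaction energy is the difference between the separate, relaxed molecules of the two sides; the energies are electronic, in the gas phase. The reaction energy of this step is -89.3 kcal/mol at B3LYP-D3(BJ)/def2-SVP, -86.0 kcal/mol at B3LYP-D3(BJ)/def2-TZVP; the shift is +3.3 kcal/mol. In this class, with 396 steps counted, the shift has its median at +3.0 kcal/mol; +1.8 kcal/mol to +4.3 kcal/mol holds eight of ten; this step, one of those counted, lies inside that span. On a further step of the class, add 3.0 kcal/mol to the value at B3LYP-D3(BJ)/def2-SVP, and the result estimates that step's reaction energy at B3LYP-D3(BJ)/def2-TZVP, usually to within 1.3 kcal/mol, as far as that span reaches from the median; what the margin covers is the shift's spread among the counted steps, not the error of either level. This step by the rule: -89.3 kcal/mol plus 3.0 kcal/mol comes to -86.3 kcal/mol, against -86.0 kcal/mol at B3LYP-D3(BJ)/def2-TZVP; the difference, 0.3 kcal/mol, is inside the margin.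

How often such an estimate holds was counted on some computed cases of the class; for further cases it may hold less often.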